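`C[Se@:7](=[O:5])[C@:2](C)(Cc1cccnc1)[CH3:3]`

The bonds to be made and broken, among the atoms H3, O5, C3, C2 and Se7, are set by this reaction: `C[Se@:7](=[O:5])[C@:2](C)(Cc1cccnc1)[CH3:3]>>C[Se:7][OH:5].C[C:2](Cc1cccnc1)=[CH2:3]`.

As drawn, from left to right, this step is a selenoxide syn elimination.

What is the starting molecule? It is `C[Se@](=O)C(C)(C)Cc1cccnc1`, in which Se7 carries a methyl group, the doubly bonded oxygen O5 and the carbon C2. Se7 is drawn with a defined configuration.

What sits at C2? C2 bears no hydrogen. Beyond Se7 it holds two methyl groups and a methylene group, and that methylene links C2 to a pyridine ring, with one ring carbon between the point of attachment and the ring nitrogen. C3 is one of the two methyl carbons, and H3 is one of its three hydrogens.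

Which bonds are new, and which are gone? H3-O5 forms, a new bond to the oxygen on selenium. H3-C3 breaks, and C2-Se7 breaks. C3-C2 rises to a double bond.

What stands on the product side? Two separate molecules stand there. In `C[Se:7][OH:5]`, Se7 keeps its methyl group and is singly bonded to O5, which now carries the former H3. The other molecule is the alkene `[CH2:3]=[C:2](C)Cc1cccnc1`: C3 is its terminal methylene, and C2 carries the remaining methyl group and the methylene link to the pyridine ring.

The two reaction energies told here are taken between the separate, relaxed molecules of the two sides, as the product side's energy less the reactant side's; in this class one molecule becomes two; energies, geometries and harmonic frequencies alike come from B3LYP-D3(BJ)/def2-SVP, gas phase.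

A correction of -2.1 kcal/mol leads from this step's reaction energy of 4.8 kcal/mol in electronic energy to 2.7 kcal/mol with zero-point energy.

Every vibration keeps some energy even at absolute zero, its zero-point energy; where one molecule splits, some of its vibrations turn into translation and rotation of the two parts, which takes from the product side's zero-point energy.

Over 8,144 computed steps of every class in which one molecule becomes two (up to 24 non-hydrogen atoms), the corrections centre on a median of -3.8 kcal/mol, with four in five between -5.0 kcal/mol and -2.4 kcal/mol; without a class to go by, the estimate is the electronic reaction energy less 3.8 kcal/mol, give or take 1.4 kcal/mol.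

Within the class, over 106 counted steps, the correction has its median at -2.3 kcal/mol; -2.7 kcal/mol to -1.9 kcal/mol holds four of five; this step lies inside that range.

With the class known, take 2.3 kcal/mol off a further step's electronic reaction energy to get the one with zero-point energy, with a margin of 0.4 kcal/mol, as far as that range reaches from the median; both margins are on the correction between the two kinds of energy, neither on the level's own error.

For this step the count of molecules alone leads to 1.0 kcal/mol, the calculation to 2.7 kcal/mol: a gap of 1.7 kcal/mol, outside the count's margin of 1.4 kcal/mol.

The class's rule, worked likewise: 4.8 kcal/mol less 2.3 kcal/mol gives 2.5 kcal/mol, 0.2 kcal/mol from the computed 2.7 kcal/mol, inside the class's margin of 0.4 kcal/mol; on this step the class's rule is the closer of the two.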